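`O=[N+]([O-])c1cccc([C:5]#[N+:2][N-:4][C:1](c2ccccc2)=[O:7])c1>>O=[N+]([O-])c1cccc(-[c:5]2[o:7][c:1](-c3ccccc3)[n:4][n:2]2)c1`

`Brc1ccc([C:5]#[N+:2][N-:4][C:1](c2ccccc2)=[O:7])cc1>>Brc1ccc(-[c:5]2[o:7][c:1](-c3ccccc3)[n:4][n:2]2)cc1`

Taken from left to right as drawn, the one reaction is a ring closure of an N-acyl nitrile imine to a 1,3,4-oxadiazole and so is the other.

The single change between the 3-nitrophenyl member and the 4-bromophenyl member is the aryl group on C5: a phenyl ring with a nitro group meta to the ring carbon bonded to C5 in the former, and a phenyl ring with a bromine atom para to that carbon in the latter. The left-hand side of each member is an open chain. C5 bears the aryl group and is triply bonded to N2, which carries a formal positive charge. N2 is bonded to N4, which carries a formal negative charge, and N4 is bonded to the carbonyl carbon C1, which bears a phenyl group and is doubly bonded to O7. The right-hand side of each member holds a five-membered ring of two carbon atoms, two nitrogen atoms and one oxygen atom. The one new bond is C5-O7, which closes this ring. Written with localised bonds, the ring has C5-N2 as a double bond where the left-hand side has a triple bond. C1-O7 drops to a single bond. N4-C1 rises to a double bond. The formal charges on N2 and N4 are gone. On each side of each member, the aryl group is bonded directly to C5, an atom whose bonds change; the nitro group and the bromine atom stand on that aryl ring, away from the atoms whose bonds change.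

Lower means further towards the negative; at 1.0 kcal/mol or less apart, two reaction energies are too close to call; what is compared throughout is the electronic reaction energy in the gas phase; either member's reaction energy is a difference between the reactant and the product, each at its lowest located minimum: right-hand side less left-hand side; the four numbers rest on the structures optimised at B3LYP-D3(BJ)/def2-SVP.

At M06-2X/def2-TZVP the 3-nitrophenyl member shows a reaction energy of -39.5 kcal/mol, the 4-bromophenyl member one of -38.2 kcal/mol: the 3-nitrophenyl member is lower in reaction energy by 1.3 kcal/mol.

Taken at ωB97M-V/def2-TZVP, the reaction energy is -42.9 kcal/mol in the 3-nitrophenyl member's case and -41.6 kcal/mol in the 4-bromophenyl member's: the 3-nitrophenyl member is lower in reaction energy by 1.3 kcal/mol.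

The difference, the 4-bromophenyl member's reaction energy less the 3-nitrophenyl member's, is what a formal exchange would cost or give: the 4-bromophenyl member's reaction forwards together with the 3-nitrophenyl member's backwards.

On going from M06-2X/def2-TZVP to ωB97M-V/def2-TZVP the reaction energy of the 3-nitrophenyl member shifts by -3.4 kcal/mol, the one of the 4-bromophenyl member by -3.4 kcal/mol: the difference stays at +1.3 kcal/mol, the same to the tenth.

From 53 reactions of this class 56 pairs were formed and counted: the median shift of a reaction energy is 3.4 kcal/mol in size, the median change of a difference 0.1 kcal/mol; eight in ten differences change by 0.3 kcal/mol or less; 33 pairs can be ranked at M06-2X/def2-TZVP, and at ωB97M-V/def2-TZVP the ranking is unchanged in 33, reversed in none and lost, as too close, in none; that count includes this pair.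

Looking ahead to the next pair of this class, the difference at M06-2X/def2-TZVP serves as the estimate at ωB97M-V/def2-TZVP, to within 0.3 kcal/mol eight times out of ten; the lower member stays the lower in 33 of 33 pairs that can be ranked; one reaction energy alone shifts by 3.4 kcal/mol in the median, at least double the 0.1 kcal/mol of a difference; the counts compare one setting with the other and give no verdict on either level.

In this pair the difference is the same to the tenth at both settings, within the rule's 0.3 kcal/mol; and the 3-nitrophenyl member keeps the lower reaction energy from M06-2X/def2-TZVP to ωB97M-V/def2-TZVP.

How often such an estimate holds was counted on some computed cases of the class; for further cases it may hold less often.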